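Take the drawing: `C[C:2]#[N+:6][O-:4].COC(=O)[C:1](CO)=[CH2:5]>>COC(=O)[C@:1]1(CO)[C:2](C)=[N:6][O:4][CH2:5]1`. On the left stands a nitrile oxide, a chain of three atoms, C2, N6 and O4, with a triple bond from C2 to N6, a formal plus charge on N6 and a formal minus charge on O4. C2 carries a methyl group, its one substituent. The other partner is an alkene with two different ends. C5 is a plain methylene end with two hydrogens. C1 carries two groups: a methyl ester, joined through its carbonyl carbon, and a hydroxymethyl group. So the substitution on this alkene stands on one carbon, and C5 has none.

Now match the ends. The carbon end of the chain goes to the substituted alkene carbon, and the oxygen end goes to the methylene end. Two new bonds form, C2-C1 and O4-C5. C2-N6 drops to a double bond, and C1-C5 drops to a single bond. The product has a ring of five atoms, in the order C1, C2, N6, O4, C5, and it bears no formal charges. O4 links N6 to C5, and C2 is joined to C1, N6 and its methyl group. C1 ends up with four carbon neighbours: C2, C5, the ester carbon and the hydroxymethyl carbon. At the saddle point the reacting atoms form a ring of five atoms, and the ester carbonyl group is s-trans to the reacting C1-C5 double bond.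

No structure was relaxed in a solvent: each number there rests on single points at the gas-phase geometries and is set against the gas phase; energies are electronic, at B3LYP-D3(BJ)/def2-SVP, the barrier counted from the complex of the two partners; 0.5 kcal/mol or less counts as about the same. For closing this ring the calculation gives a barrier of 15.2 kcal/mol in the gas phase. The hydroxyl group on the arm at C1 stays intact from left to right. For acetonitrile, the conductor-like model raises the barrier by 1.0 kcal/mol; SMD raises it by 1.0 kcal/mol. The methyl ester on C1 stays intact as well. For toluene, the conductor-like model raises the barrier by 0.6 kcal/mol; SMD raises it by 0.9 kcal/mol. In the conductor-like model the barrier comes out about the same in acetonitrile and in toluene: 0.4 kcal/mol apart. By charge is meant the IAO charge. The labelled atoms are C1 and C5 of the alkene and C2, N6 and O4 of the nitrile oxide, and at them C2-C1 and O4-C5 form, C2-N6 drops to a double bond and C1-C5 drops to a single bond. Signs aside, the labelled atoms bear 0.15 e less charge at the transition state than at the reactant end of the path. Take 100 steps computed alike whose labelled atoms bear over 0.10 e less charge, signs aside, at the transition state: acetonitrile in the conductor-like model lowers the barrier in 30 of them, leaves it about the same in 35 and raises it in 35; this step is among the 35 with the higher barrier; in SMD acetonitrile raises this step's barrier.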